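In `CC[NH:9][CH2:2][CH2:3]O.[NH:5]=[CH2:7]>>CC[N:9]=[CH2:2].O[CH2:3][CH2:7][NH2:5]` the bonds to be made are C3-C7 and N5-H9, and the bonds to be broken are C3-C2 and H9-N9. A class means here the same pattern of bonds that form, break or change their order, between the same elements; its members are steps of two public data sets, computed anew.

What are the two molecules? One of them, `CC[NH:9][CH2:2][CH2:3]O`, is an amino alcohol. Its nitrogen, N9, carries H9, an ethyl group and C2. C2 is a methylene carbon bonded to C3, and C3 is a methylene carbon that carries the hydroxyl group. The other molecule, `[CH2:7]=[NH:5]`, is methanimine. Its C7 is a methylene carbon, double-bonded to N5, and N5 carries H9's future neighbour, a single hydrogen of its own. Every species as drawn is neutral.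

What happens to the carbon chain? The C3-C2 bond breaks, and the two methylene carbons part company. C3 takes its hydroxyl group with it, and the C3-C7 bond forms. C2 stays on N9, and C2-N9 rises to a double bond.

What happens to the imine and to H9? In the same step C7-N5 drops to a single bond. H9 passes from one nitrogen to the other: the H9-N9 bond breaks and the N5-H9 bond forms.

Which atoms make up the transition state's ring? At the saddle point C3, C7, N5, H9, N9 and C2 form a ring of six atoms. The ethyl group on N9 and the hydroxyl group on C3 stand outside it.

What is new in the products? They are `[CH2:2]=[N:9]CC`, an imine that keeps the ethyl group on N9, and `[NH2:5][CH2:7][CH2:3]O`, where the new C3-C7 bond gives a fresh two-carbon chain and N5 is now an amino group.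

Geometries from B3LYP-D3(BJ)/def2-SVP; on them electronic energies in the gas phase, barriers from the separated molecules. Between M06-2X/def2-TZVP and ωB97M-V/def2-TZVP this step's barrier moves by +2.2 kcal/mol: from 75.6 kcal/mol to 77.8 kcal/mol. Over 88 steps of the class, computed alike, that change has a median of +1.9 kcal/mol; its middle eight tenths run from +0.4 kcal/mol to +2.6 kcal/mol: this step lies inside that span. Add the class's median to a barrier at M06-2X/def2-TZVP: in eight of ten or more of these steps the sum lay within 1.5 kcal/mol of the barrier at ωB97M-V/def2-TZVP; on a next step of the class allow for as much. For this step too the sum came within the allowance: 77.5 kcal/mol, 0.3 kcal/mol from its barrier at ωB97M-V/def2-TZVP; with nothing added the two barriers lie 2.2 kcal/mol apart; this step is one of the 88 steps counted.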